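In `C=[CH:1][N:7](N)C[CH:3]=[C:5](O)O` the nitrogen N7 carries three substituents: an amino group, a vinyl group attached through C1, and a methylene group that leads on to C3. C3 is joined by a double bond to C5, and C5 bears two hydroxyl groups. In the product `C=[CH:1][C:5](O)(O)[C@H:3]1C[N:7]1N` the vinyl group stands on C5, and N7, the methylene carbon and C3 make up a three-membered ring that still carries the amino group on nitrogen. The drawn structures therefore demand these changes. C5-C1 forms. N7-C3 forms. N7-C1 breaks. C5-C3 drops to a single bond. The reacting atoms C1, N7, C3 and C5 form a ring of four atoms at the transition state.

What would one expect from these structures alone? The forecaster reasoned that detaching the vinyl group from N7 would be costly, because that bond should profit from conjugation with the terminal alkene and with the lone pair on nitrogen. It reasoned further that the tight four-centre arrangement should put the barrier above that of ordinary sigmatropic shifts. For the sequence, the forecaster expected the loosening of N7-C1 to come first, with C1 expected to slide toward C5 as that bond lengthens. The closure of N7-C3 was expected to come afterwards, once the nitrogen would be freed. The forecaster argued that bond breaking should govern the climb, so that the transition state should lie late and look like the product. It pictured a single saddle whose path would run in two phases, a transfer of the vinyl group and then a ring closure.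

Two conventions are needed for following the path: by bond order is meant the Wiberg bond order in the IAO basis, by charge the IAO charge, and energies are given in electronic energy at B3LYP-D3(BJ)/def2-SVP in the gas phase, unless something else is named, and a barrier is counted from the minimum at the reactant end of the path. The place to look at in the middle of the stretch is the four-membered ring, where the two new contacts and the old bond from nitrogen to the vinyl carbon can be read side by side: 51% into the stretch of the path in which the bonds change, the electronic energy at B3LYP-D3(BJ)/def2-SVP in the gas phase stands at 75.4 kcal/mol above the minimum at the reactant end of the path; C5-C1 is 1.73 Å long (bond order 0.67), N7-C3 is 1.97 Å long (0.35), N7-C1 is 1.50 Å long (0.88). The next thing to ask is where the top of the profile lies, and the calculation finds that the transition state comes at 61% of the stretch of the path in which the bonds change. On the position of the saddle, the blind forecast that the transition state would be late does not hold: judged by how far the bond changes have come, the transition state is central. The height of that point comes out as a barrier of 78.1 kcal/mol in electronic energy above the minimum at the reactant end of the path at B3LYP-D3(BJ)/def2-SVP in the gas phase, and a single-point energy on the same geometry gives a barrier of 75.6 kcal/mol in electronic energy above the minimum at the reactant end of the path at ωB97M-V/def2-TZVP//B3LYP-D3(BJ)/def2-SVP in the gas phase. The blind forecast of 47.0 kcal/mol for the barrier in electronic energy above the minimum at the reactant end of the path at B3LYP-D3(BJ)/def2-SVP in the gas phase was 31.1 kcal/mol too low.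

Which bond moves when? For the vinyl transfer itself, along the path C5-C1 changes before N7-C1. Each of the two bonds at nitrogen has its own halfway mark: N7-C3 is half changed at 57% of the stretch of the path in which the bonds change, and N7-C1 is half changed at 74% of that stretch. As to the sequence at nitrogen, the blind forecast that N7-C1 would change before N7-C3 along the path does not hold: along the path N7-C3 changes before N7-C1. Concerning the number of phases, the forecast that the path would run in two stages does not hold: along the path the bonds change in one stage. What remains is the end of the stretch, where the three-membered ring and the bond between C5 and the vinyl carbon can be inspected once more, along with the distance from N7 to C1: 100% into the stretch of the path in which the bonds change, the electronic energy at B3LYP-D3(BJ)/def2-SVP in the gas phase stands at 50.9 kcal/mol above the minimum at the reactant end of the path; C5-C1 is 1.54 Å long (bond order 0.95), N7-C3 is 1.45 Å long (0.95), N7-C1 is 2.13 Å long (0.14).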